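How high is the barrier for this rearrangement, and which bonds change on the way over it?

Let us begin with the drawing, `CNC(=O)[C:2]([CH2:6][O:4][CH:9]=[CH2:3])=[CH2:5]>>CNC(=O)[C:2](=[CH2:6])[CH2:5][CH2:3][CH:9]=[O:4]`. Read the left side atom by atom. C2 carries the amide group through its carbonyl carbon, and that amide has a methyl group on its nitrogen. C2 has no hydrogen of its own: it holds a double bond to the methylene end C5 and a single bond to C6. C6 is a methylene group tied to the ether oxygen O4. The other bond of O4 goes to a vinyl group: C9, with one hydrogen, is double-bonded to the methylene end C3. So C5, C2, C6, O4, C9 and C3 make one open chain of six atoms with a double bond at each end, and the bond in the middle of that chain is O4-C6.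

Now the right side. C3 and C5 are joined, and O4 is no longer bonded to C6. O4 is now the oxygen of an aldehyde group, with C9 as its carbon. C6 has become a methylene end, double-bonded to C2, and C2 still carries the amide group. Between C2 and the aldehyde carbon stand C5 and C3, two methylene groups in a row.

Set the two sides against each other and the bookkeeping is plain. C3-C5 forms, joining the two ends of the chain. O4-C6 breaks. C9-O4 rises to a double bond, and C6-C2 rises to a double bond. C3-C9 drops to a single bond, and C2-C5 drops to a single bond. No bond of the amide group changes. At the saddle point the reacting atoms form a ring of six atoms, in a chair. What remains is the height of the barrier.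

No structure was relaxed in a solvent: each number there rests on single points at the gas-phase geometries and is set against the gas phase; energies are electronic, at B3LYP-D3(BJ)/def2-SVP, the barrier counted from the minimum at the reactant end of the path; 0.5 kcal/mol or less counts as about the same. The calculation finds a barrier of 25.5 kcal/mol in the gas phase. In the conductor-like model acetonitrile lowers the barrier by 0.4 kcal/mol and toluene lowers it by 0.2 kcal/mol: both count as about the same as in the gas phase. In SMD acetonitrile lowers the barrier by 0.8 kcal/mol and toluene lowers it by 0.8 kcal/mol. The two continuum models part most for toluene: SMD gives a barrier 0.6 kcal/mol lower than the conductor-like model. By charge is meant the IAO charge. The labelled atoms are the six chain atoms as drawn, C2, C3, C5, C6, C9 and O4: at them C3-C5 forms, O4-C6 breaks, C9-O4 and C6-C2 rise to double bonds, and C3-C9 and C2-C5 drop to single bonds. The labelled atoms bear 0.17 e more charge, whatever its sign, at the transition state than at the reactant end of the path. Take the 2,962 steps computed alike whose labelled atoms bear over 0.10 e more charge, signs aside, at the transition state: in every 100 of them acetonitrile in the conductor-like model lowers the barrier in 71, leaves it about the same in 20 and raises it in 9; this step is among the 20 with about the same barrier; in SMD acetonitrile lowers this step's barrier.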